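`COC/[N:6]=[C:8](C)/[CH:3]=[C:9](/C)[O:7][C:5](C)=O`

Notes to self, groups on the reacting atoms: N6 carries a methoxymethyl group and is double-bonded to C8, C8 carries a methyl group, C3 carries one hydrogen, C9 carries a methyl group, and O7 carries the acetyl group, whose carbon is C5: `COC/[N:6]=[C:8](C)/[CH:3]=[C:9](/C)[O:7][C:5](C)=O>>COC[N:6](/[C:8](C)=[CH:3]\[C:9](C)=[O:7])[C:5](C)=O`. The step drawn here, read from left to right, is a 1,5-shift of an acyl group from oxygen to nitrogen. Read along the reactant, the backbone is a chain of five atoms: N6, C8, C3, C9, O7. Its bonds alternate as drawn: N6-C8 is double, C8-C3 is single, C3-C9 is double, C9-O7 is single. C5 hangs off the end of that chain at O7, and it bears a methyl group and a doubly bonded oxygen. That oxygen stays on C5 from one side of the arrow to the other, and so does the methyl group. Both molecules are neutral, and the hydrogen on C3 stays on C3. The methoxymethyl group stays on N6, with its own bonds untouched. Now the changes. N6-C5 forms. O7-C5 breaks. So the acetyl group leaves O7 and ends up on N6. Along the chain, every bond changes its drawn order: N6-C8 drops to a single bond, C8-C3 rises to a double bond, C3-C9 drops to a single bond, and C9-O7 rises to a double bond. What is new in the product: N6 is now an amide nitrogen with three carbon neighbours, and C9 is a ketone carbon bearing its methyl group and O7. The geometries come from B3LYP-D3(BJ)/def2-SVP; the barriers, electronic energies in the gas phase, count from the reactant at its lowest located minimum. From M06-2X/def2-TZVP to ωB97M-V/def2-TZVP this step's barrier goes from 7.6 kcal/mol to 7.0 kcal/mol: by -0.6 kcal/mol. In its class, 96 steps computed alike, the same change comes to -0.8 kcal/mol in the median and to between -1.8 kcal/mol and -0.5 kcal/mol in eight of ten: this step lies inside that span. For a next step of this class computed alike: add the class's median to the barrier at M06-2X/def2-TZVP and allow for 1.0 kcal/mol: in eight of ten or more of these steps the sum lay that near the barrier at ωB97M-V/def2-TZVP. On this step itself 7.6 kcal/mol with the median added gives 6.8 kcal/mol, 0.2 kcal/mol from the 7.0 kcal/mol at ωB97M-V/def2-TZVP: within that allowance; with nothing added the two barriers lie 0.6 kcal/mol apart; this step is itself among the 96 steps counted.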